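`C=[C:6]=[C:4](C(C)O)[O:9][C:8](C)=O`

Two bonds carry this step: C8-C6 forms and C8-O9 breaks. In `C=[C:6]=[C:4](C(C)O)[O:9][C:8](C)=O` the acetyl carbon C8 hangs on O9, O9 sits on C4, and C4 is joined by a double bond to C6, the middle carbon of the allene. The acetyl group has to leave the oxygen and land on the carbon next door but one. In the product `C=[C:6]([C:8](C)=O)[C:4](C(C)O)=[O:9]` C8 is bonded to C6, the C4-O9 bond rises to a double bond, so that a ketone stands where the ester oxygen was, and the C4-C6 bond drops to a single bond. The outer double bond of the allene stays where it is, and so does the side chain with its hydroxyl group on C4.

At the saddle point the reacting atoms C8, O9, C4 and C6 form a ring of four atoms. The whole shift is drawn as one step within one molecule, with nothing else taking part.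

For somebody who wants to use a number like this, two questions are open. How high is the climb to that four-membered arrangement? And how much does the answer move when the energy is taken again at other levels, with the saddle point and both minima left as the first level found them?

A word on bookkeeping comes next: what follows is electronic energy at B3LYP-D3(BJ)/def2-SVP in the gas phase wherever nothing else is named, with each barrier counted from the minimum at the reactant end of the path. For the climb, the calculation gives a barrier in electronic energy above the minimum at the reactant end of the path at B3LYP-D3(BJ)/def2-SVP in the gas phase that comes to 35.2 kcal/mol. For the energy between the two ends of the path, it gives a reaction energy in electronic energy between the minima at the two ends of the path at B3LYP-D3(BJ)/def2-SVP in the gas phase that comes to -22.0 kcal/mol.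

Now the second level on the same structures. Here the calculation gives a barrier in electronic energy above the minimum at the reactant end of the path at B3LYP/def2-SVP//B3LYP-D3(BJ)/def2-SVP in the gas phase that comes to 35.3 kcal/mol, and set against B3LYP-D3(BJ)/def2-SVP, B3LYP/def2-SVP//B3LYP-D3(BJ)/def2-SVP moves the barrier, counted from the minimum at the reactant end of the path, by 0.0 kcal/mol, which counts as about the same, both in electronic energy in the gas phase. The reaction energy there is found as a reaction energy in electronic energy between the minima at the two ends of the path at B3LYP/def2-SVP//B3LYP-D3(BJ)/def2-SVP in the gas phase that comes to -21.1 kcal/mol.

The third level comes next. The calculation gives a barrier in electronic energy above the minimum at the reactant end of the path at ωB97M-V/def2-TZVP//B3LYP-D3(BJ)/def2-SVP in the gas phase that comes to 37.8 kcal/mol, along with a reaction energy in electronic energy between the minima at the two ends of the path at ωB97M-V/def2-TZVP//B3LYP-D3(BJ)/def2-SVP in the gas phase that comes to -21.6 kcal/mol. As for the barrier's movement, set against B3LYP-D3(BJ)/def2-SVP, ωB97M-V/def2-TZVP//B3LYP-D3(BJ)/def2-SVP raises the barrier, counted from the minimum at the reactant end of the path, by 2.6 kcal/mol, both in electronic energy in the gas phase.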